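On seeing `C[Se@@:3](=[O:6])[CH2:2]/[CH:4]=[CH:9]/c1ccoc1>>C[Se:3][O:6][C@@H:9](c1ccoc1)[CH:4]=[CH2:2]`, the forecaster thought of the selenium-carbon bond, which should be weak and easy to stretch. The step drawn here, read from left to right, is a [2,3]-sigmatropic rearrangement of an allylic sulfoxide or selenoxide (the Mislow-Evans type).

Reading the drawing from left to right, Se3 carries a methyl group, the oxygen O6 and the methylene carbon C2. C2 is joined to C4, C4 is double-bonded to C9, and C9 bears the furan ring, attached through one of its carbons. On the right of the arrow, O6 sits on C9, selenium keeps its methyl group and stays bonded to O6, and C2 has become the open end of a vinyl group. The furan ring is drawn alike on both sides. So C9-O6 forms and C2-Se3 breaks, C4-C2 rises to a double bond, C9-C4 drops to a single bond, and Se3-O6 drops to a single bond.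

The forecaster argued that a large selenium atom should hold C2 weakly, and that the polarized selenium-oxygen bond should make O6 a ready nucleophile. The furan ring on C9 would take up partial positive character as O6 bonded there. The forecaster assumed that the ring of five atoms would be pliable with a large selenium at one corner, so the barrier should be low. The forecaster judged that swapping the weak selenium-carbon bond for a strong carbon-oxygen bond should release energy. The forecaster concluded that a step of this kind should have an early transition state that would resemble the reactant. The selenium-carbon bond would then be moderately stretched, and the new carbon-oxygen bond would still be long.

Now to the calculation, and to the height of the climb. The level is ωB97M-V/def2-TZVP//B3LYP-D3(BJ)/def2-SVP in the gas phase and the energies are given in electronic energy, unless something else is named; a barrier is counted from the minimum at the reactant end of the path. For this step the calculation finds a 16.5 kcal/mol barrier in electronic energy above the minimum at the reactant end of the path at ωB97M-V/def2-TZVP//B3LYP-D3(BJ)/def2-SVP in the gas phase. The blind forecast of 12.0 kcal/mol for the barrier in electronic energy above the minimum at the reactant end of the path at ωB97M-V/def2-TZVP//B3LYP-D3(BJ)/def2-SVP in the gas phase came out 4.5 kcal/mol too low. Across the whole step the calculation records a reaction energy of -10.8 kcal/mol in electronic energy between the minima at the two ends of the path at ωB97M-V/def2-TZVP//B3LYP-D3(BJ)/def2-SVP in the gas phase.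

The structure at the top of the climb has a single imaginary frequency of 194i cm-1. Of the stretching of the two forming and breaking bonds in the imaginary mode, C9-O6 makes up 66%. The oxygen's new bond to carbon comes next. The path ends with C9-O6 at 1.44 Å at the product end of the path, and its saddle point has C9-O6 at 2.12 Å at the transition state. The forecast of 2.10 Å for C9-O6 came out 0.02 Å too short, which counts as a hit.

Across the ring stands the bond that breaks. The path opens with C2-Se3 at 2.04 Å at the reactant end of the path, and the saddle point has C2-Se3 at 2.60 Å at the transition state. The forecast of 2.35 Å for C2-Se3 came out 0.25 Å too short.

How far have the bonds come by this point? Bond orders are Wiberg bond orders in the IAO basis and charges are IAO charges, at B3LYP-D3(BJ)/def2-SVP. Around the ring, the three other bonds show a bond order of 1.50 for C4-C2 at the transition state, a bond order of 1.39 for C9-C4 and a bond order of 1.16 for Se3-O6. The two drawn bonds stand at a bond order of 0.31 for C9-O6 and a bond order of 0.34 for C2-Se3.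

The atoms tell their part through their charges. Selenium starts with 1.07 e on Se3 at the reactant end of the path and comes to 0.71 e on Se3 at the transition state. The oxygen starts with -0.87 e on O6 at the reactant end of the path and comes to -0.72 e on O6 at the transition state. The alkene end that receives the oxygen starts with -0.12 e on C9 at the reactant end of the path and comes to -0.03 e on C9 at the transition state. The carbon that parts from selenium starts with -0.39 e on C2 at the reactant end of the path and comes to -0.29 e on C2 at the transition state.

Now the progress of the two drawn bonds along their way. C9-O6 stands at 31% of its change in bond order, and C2-Se3 stands at 56% of its change in bond order. The two forming and breaking bonds have made 44% of their change in bond order on average. The blind forecast that the transition state would be early does not hold: the transition state is central.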